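Notes to self on this step. The groups at the reacting atoms come straight off the drawing: `O=[C:3]([N:8]=[N+:9]=[N-:7])[CH2:1]Oc1ccccc1>>[N:7]#[N:9].O=[C:3]=[N:8][CH2:1]Oc1ccccc1`. As drawn, from left to right, this step is a Curtius rearrangement.

Reactant side first: `[N-:7]=[N+:9]=[N:8][C:3](=O)[CH2:1]Oc1ccccc1` is an acyl azide. C3 is a carbonyl carbon. It carries a doubly bonded oxygen, and its other two neighbours are N8 and C1. N8 is the azide nitrogen bound to C3. It is linked on to N9, which bears the formal plus charge, and then to N7, the terminal nitrogen, which bears the formal minus charge. C1 is a methylene carbon right next to the carbonyl group, with two hydrogens, and it carries a phenoxy group through the ether oxygen. The phenyl ring has six carbons and no substituent besides that oxygen. None of its atoms carries a label, and none of them changes a bond.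

Product side: `[N:7]#[N:9]` is dinitrogen, built from N7 and N9, and `O=C=NCOc1ccccc1` is an isocyanate with the phenoxymethyl unit on nitrogen. One molecule goes in and two come out, and every atom is accounted for.

Now the bonds, between labelled atoms. C1-N8 forms. C1-C3 breaks. N8-N9 breaks. That is one new bond and two lost, all in the same step. C3-N8 rises to a double bond, and N9-N7 rises to a triple bond. Neither of those two is made or lost, so they stay out of the count of three forming and breaking bonds.

Neighbour by neighbour: C1 trades C3 for N8 and keeps its two hydrogens and the ether oxygen, so the whole phenoxymethyl unit moves from carbon to nitrogen. C3 keeps its oxygen and N8 and ends with two neighbours. N8 trades N9 for C1. N9 and N7 leave as a neutral molecule, and both formal charges are gone from the product side.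

How far along the path do these three bonds stand at the saddle point, and where does that put this step among others of its class?

At B3LYP-D3(BJ)/def2-SVP in the gas phase: electronic energies, counted from the minimum at the reactant end of the path; a bond's progress is the share made of its change in Wiberg bond order between the path's two ends. The barrier comes to 35.7 kcal/mol, the reaction energy to -51.6 kcal/mol. At the saddle point C1-N8 measures 2.23 Å (bond order 0.13), C1-C3 measures 1.64 Å (bond order 0.73) and N8-N9 measures 1.77 Å (bond order 0.51). The 165 steps of its class, computed alike, have a median of 35% for how far the three forming and breaking bonds have come at the saddle point, and eight of ten lie between 33% and 36%; here it is 33% on the mean: this step lies at the lower edge of that span, within a point of its end. Of these steps the half with a reaction energy of -47.7 kcal/mol or under has its saddle points at a median of 35%, the other half at 35%: within a point of each other: in this class the two halves do not part; this step is of the more downhill half. Taken class by class, 87 classes computed alike: the classes' saddle points lie at a median of 27% in the third with the most downhill median reaction energies (-107.9 kcal/mol to -31.5 kcal/mol), 39% in the middle third, 51% in the third at the uphill end (-9.5 kcal/mol to +39.7 kcal/mol); this step's class, at -47.7 kcal/mol, belongs to the first third; for related steps textbooks know this direction, the more downhill the earlier the saddle point, as the Hammond postulate. On a next step of this step's class allow for 2 points to either side of the class's median: eight of ten or more of its steps lie within that. With the geometries unchanged, a better level, ωB97M-V/def2-TZVP, gives this step a barrier of 29.2 kcal/mol and a reaction energy of -59.7 kcal/mol. At ωB97M-V/def2-TZVP the median reaction energy for this step's class would be about -56 kcal/mol in place of -47.7 kcal/mol.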